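The bonds to be made and broken are set by the labelled reaction `CC(C)=[C:2]=[O:9].CO[C:4](C)=[C:6]=O>>CO[C@:4]1(C)[C:2](=C(C)C)[O:9][C:6]1=O`. Two new single bonds have to be made: C4-C2 forms between the two ketenes, and C6-O9 forms between them as well. No atom leaves either partner, and no bond is severed outright; what is given up is one bond order at each of two double bonds. C2-O9 drops to a single bond, and C4-C6 drops to a single bond.

The dimethyl ketene `CC(C)=[C:2]=[O:9]` takes part through its carbon-oxygen double bond, with C2 and O9 as the reacting pair. Its two methyl groups stay on the carbon double-bonded to C2, and that carbon-carbon double bond stands unchanged in the product. The methoxy methyl ketene `CO[C:4](C)=[C:6]=O` takes part through its carbon-carbon double bond, with C4 and C6 as the reacting pair, and the oxygen on C6 stays doubly bonded to it.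

Counting neighbours makes the change plain. C4 starts with three, the methoxy oxygen, the methyl carbon and C6, and ends with four, with C2 added. C2 goes from two neighbours to three, C6 from two to three, and O9 from one to two.

The product `CO[C@@:4]1(C)[C:6](=O)[O:9][C:2]1=C(C)C` therefore holds a four-membered ring running C4, C2, O9, C6 and back to C4, a lactone with O9 as its ring oxygen. C2 carries the exocyclic double bond, C6 the carbonyl oxygen, and C4 the methoxy and methyl groups. With four different groups on it, C4 is a stereocentre, which neither ketene has, and the drawing gives one of the two mirror-image forms. The drawn structures fix which atoms end up bonded, and they stop there: they give neither the energy of the saddle point nor the way charge is shared out along the path.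

Each number in a solvent rests on single points at the gas-phase geometries, in electronic energy at B3LYP-D3(BJ)/def2-SVP, and is set against the gas phase; the barrier is counted from the complex of the two partners; up to 0.5 kcal/mol counts as about the same. The calculation finds a barrier of 18.4 kcal/mol in the gas phase. None of the four media moves the barrier by more than 0.5 kcal/mol: acetonitrile down 0.4 in the conductor-like model and down 0.3 in SMD, toluene down 0.2 and 0.0: all four count as about the same as in the gas phase. By charge is meant the IAO charge. The labelled atoms are, as drawn, C2, O9, C4 and C6, where C4-C2 forms, C6-O9 forms, C2-O9 drops to a single bond and C4-C6 drops to a single bond. The labelled atoms bear 0.19 e more charge, whatever its sign, at the transition state than at the reactant end of the path. In every 100 of the 2,962 steps computed alike whose labelled atoms bear over 0.10 e more charge, signs aside, at the transition state, acetonitrile in the conductor-like model lowers the barrier in 71, raises it in 9 and leaves it about the same in 20: this step belongs to the 20 with about the same barrier; in SMD acetonitrile leaves this step's barrier about the same.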